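`CC(C)[C:5](C(C)C)=[C:4]=O.C[C:7]#[CH:8]`

We have two bonds to make on this board, C5-C7 and C4-C8, in `CC(C)[C:5](C(C)C)=[C:4]=O.C[C:7]#[CH:8]>>CC(C)[C:5]1(C(C)C)[C:4](=O)[CH:8]=[C:7]1C`. No bond breaks completely: C5-C4 drops to a single bond, and C8-C7 goes from a triple to a double bond. C5 carries the two isopropyl groups, C7 the methyl group and C8 its hydrogen, while C4 keeps its oxygen. The product as drawn contains a four-membered ring. The step drawn here, read from left to right, is a [2+2] cycloaddition of a ketene with an alkyne to a cyclobutenone.

How high is the saddle point on the way there? And when a colleague asks us for the barrier, which number do we write down? Several can stand for this one saddle point, so let us fix our convention. The level is ωB97M-V/def2-TZVP//B3LYP-D3(BJ)/def2-SVP in the gas phase and the energies are given in electronic energy, unless something else is named; a barrier is counted from the separated molecules. On that footing, we start from a 30.2 kcal/mol barrier in electronic energy above the separated molecules at ωB97M-V/def2-TZVP//B3LYP-D3(BJ)/def2-SVP in the gas phase.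

Now we walk through the kinds of energy, keeping the saddle point and the zero in place. With zero-point energy, we write a 31.3 kcal/mol barrier in electronic energy with zero-point energy above the separated molecules at ωB97M-V/def2-TZVP//B3LYP-D3(BJ)/def2-SVP in the gas phase. The enthalpy of activation is the enthalpy of the saddle point minus the enthalpy of the separated molecules. For this step, we write a 30.3 kcal/mol barrier in enthalpy above the separated molecules at ωB97M-V/def2-TZVP//B3LYP-D3(BJ)/def2-SVP in the gas phase. Free energy opens the next column on the board. The harmonic treatment gives a 43.5 kcal/mol barrier in free energy (harmonic, 1 atm) above the separated molecules at ωB97M-V/def2-TZVP//B3LYP-D3(BJ)/def2-SVP in the gas phase. With the low modes treated after Grimme, we have a 43.2 kcal/mol barrier in free energy (low modes after Grimme, 1 atm) above the separated molecules at ωB97M-V/def2-TZVP//B3LYP-D3(BJ)/def2-SVP in the gas phase. Then we change the standard state, which gives two further entries. The harmonic entry becomes a 41.6 kcal/mol barrier in free energy (harmonic, 1 M) above the separated molecules at ωB97M-V/def2-TZVP//B3LYP-D3(BJ)/def2-SVP in the gas phase. The entry with low modes after Grimme becomes a 41.3 kcal/mol barrier in free energy (low modes after Grimme, 1 M) above the separated molecules at ωB97M-V/def2-TZVP//B3LYP-D3(BJ)/def2-SVP in the gas phase.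

What happens if we hold the geometries still and change the level of theory? On the geometries optimised at B3LYP-D3(BJ)/def2-SVP, the saddle point's and those of the minima on both sides, the barrier in electronic energy above the separated molecules in the gas phase comes to 21.4 kcal/mol at B3LYP-D3(BJ)/def2-SVP, 26.8 kcal/mol at B3LYP/6-31G(d), 19.1 kcal/mol at B3LYP-D3(BJ)/6-31G(d), 27.0 kcal/mol at M06-2X/6-31G(d) and 30.2 kcal/mol at ωB97M-V/def2-TZVP. We can also set each level against the one that produced the geometries, taking them in turn. To begin, in electronic energy in the gas phase, the change from B3LYP-D3(BJ)/def2-SVP to B3LYP/6-31G(d)//B3LYP-D3(BJ)/def2-SVP raises the barrier, counted from the separated molecules, by 5.4 kcal/mol. Next on the board, in electronic energy in the gas phase, the change from B3LYP-D3(BJ)/def2-SVP to B3LYP-D3(BJ)/6-31G(d)//B3LYP-D3(BJ)/def2-SVP lowers the barrier, counted from the separated molecules, by 2.3 kcal/mol. And for the last functional, in electronic energy in the gas phase, the change from B3LYP-D3(BJ)/def2-SVP to M06-2X/6-31G(d)//B3LYP-D3(BJ)/def2-SVP raises the barrier, counted from the separated molecules, by 5.6 kcal/mol.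

Where does the step lead once the ring has closed? The path ends on a -38.7 kcal/mol reaction energy in electronic energy between the minima at the two ends of the path at B3LYP-D3(BJ)/def2-SVP in the gas phase. The step comes to a -37.7 kcal/mol reaction energy in electronic energy between the minima at the two ends of the path at ωB97M-V/def2-TZVP//B3LYP-D3(BJ)/def2-SVP in the gas phase.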